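The problem as set: acetic acid `CC(=O)O` and the enol `C/C=C/O` join to give the four-membered cyclic ether `C[C@@H]1O[C@](C)(O)[C@H]1O`, written with labels as `C[C:3](O)=[O:2].C/[CH:8]=[CH:9]/O>>C[C@:3]1(O)[O:2][C@@H:8](C)[C@@H:9]1O`. How high is the barrier of this step, and what is its reaction energy? The convention for the answer: energies are given in electronic energy at B3LYP-D3/TZVP in the gas phase, unless something else is named, and a barrier is counted from the separate reactants, each as the data set optimised it on its own. The energies are the RGD1 data set's own, at B3LYP-D3/TZVP; the set assigned the saddle point to this reaction with a trained classifier and reports no path followed from it at a DFT level; bond orders and charges are ours, at B3LYP-D3(BJ)/def2-SVP on the data set's geometries.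

Solution. Begin with what the drawings show. In the acid, C3 carries a methyl group and a hydroxyl group and is double-bonded to O2. In the enol, C8 carries a methyl group, C9 carries a hydroxyl group, and a double bond joins these two carbons. In the product all four atoms sit in one ring. C3-C9 forms and O2-C8 forms. C9-C8 drops to a single bond, and C3-O2 drops to a single bond as well. The four reacting atoms make up a ring of four at the saddle point, so there is one transition state to describe and two new bonds to place in it.

What could one say about the height of the barrier from the drawings alone? The forecaster reasoned that a thermal four-centre closure of two double bonds has poor orbital matching, so it expected a large intrinsic cost. The forecaster thought that the hydroxyl on C9 pushes electron density toward C8, so that the two new bonds would pair like with like in polarity. It reasoned that this mismatch would take away any charge-separated shortcut. The forecaster argued that the hydroxyl on C3 should also make that carbon a poorer electrophile by donation, so it expected no help from the substituents.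

For this step the calculation gives a 56.0 kcal/mol barrier in electronic energy at B3LYP-D3/TZVP in the gas phase (above the separate reactants, each as the data set optimised it on its own). On the height: the blind forecast of 43.0 kcal/mol for the barrier in electronic energy at B3LYP-D3/TZVP in the gas phase (above the separate reactants, each as the data set optimised it on its own) came out 13.0 kcal/mol too low.

Next question: how close have the two pairs of atoms come at the saddle point? The forecaster held that carbon-carbon bonding to a carbonyl carbon would be the more developed event in a closure like this. It therefore expected the carbon-carbon contact to be the tighter of the two and the carbon-oxygen contact to be the more stretched.

The geometry of the calculation shows 1.93 Å for C3-C9 and 2.07 Å for O2-C8 at the transition state. On the carbon-carbon distance: the forecast of 2.05 Å for C3-C9 came out 0.12 Å too long, which counts as a hit. On the carbon-oxygen distance: the forecast of 2.15 Å for O2-C8 came out 0.08 Å too long, which counts as a hit.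

Distances are one view of the saddle point, and bond orders are another. A word on terms: by bond order is meant the Wiberg bond order in the IAO basis, by charge the IAO charge, at B3LYP-D3(BJ)/def2-SVP on the data set's geometries. On how far each new bond has come: C3-C9 has made 51% of its change in bond order at the transition state, and O2-C8 has made 31% of its change in bond order. The two former double bonds can be read in the same picture, where the calculation gives a C9-C8 bond order of 1.22 and a C3-O2 bond order of 1.21. On where the saddle point stands between the two sides: this is a central transition state.

How is the charge spread over the four ring atoms? On the acid side the calculation puts 0.51 e on C3 at the transition state and -0.64 e on O2. On the enol side it puts -0.06 e on C9 and 0.11 e on C8.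

What remains is the balance between the two sides. Two double bonds are given up and two single bonds in a four-membered ring are made. For that balance the calculation gives a reaction energy of 6.8 kcal/mol in electronic energy at B3LYP-D3/TZVP in the gas phase (between the molecules of the two sides, each as the data set optimised it on its own). Opening the ring again, the way back, has a reverse barrier of 49.2 kcal/mol in electronic energy at B3LYP-D3/TZVP in the gas phase (above the product as the data set optimised it on its own).

In short: a barrier of 56.0 kcal/mol in electronic energy at B3LYP-D3/TZVP in the gas phase (above the separate reactants, each as the data set optimised it on its own); a reaction energy of 6.8 kcal/mol in electronic energy at B3LYP-D3/TZVP in the gas phase (between the molecules of the two sides, each as the data set optimised it on its own). A second calculation, at the more reliable ωB97M-V/def2-TZVP//B3LYP-D3(BJ)/def2-SVP and with each molecule at its lowest located minimum, gives this step a forward barrier of 63.5 kcal/mol.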